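In the cyclic diene `Cl[C:7]1=[CH:9]C[CH:2]=[CH:8]1` a chlorine atom stands on C7 of a five-membered ring. C7 is double-bonded to C9 and singly bonded to C8, and C8 is double-bonded to C2, so C9 and C2 are the two ends of the diene, joined to each other through the ring methylene. C9 lies next to the carbon bearing chlorine, while C2 lies two bonds from it. In the imine `C/[N:5]=[CH:6]/c1ccoc1` the carbon-nitrogen double bond C6-N5 has a methyl group on N5 and a furyl ring on C6. The two molecules can join in two ways. The para pairing is drawn in `Cl[C:7]1=[CH:9]C[CH:2]=[CH:8]1.C/[N:5]=[CH:6]/c1ccoc1>>C[N:5]1[C@@H:9]2C[C@@H:2]([CH:8]=[C:7]2Cl)[C@H:6]1c1ccoc1`: C2-C6 and C9-N5 form. In the meta pairing C9-C6 and C2-N5 form. Each pairing comes in an endo and an exo form, which gives the endo para, exo para, endo meta and exo meta paths. On every path C6-N5, C7-C9 and C2-C8 drop to a single bond, and C7-C8 rises to a double bond. The reacting atoms form a ring of six atoms at each transition state.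

From the structures, the chlorine on C7 would donate through its lone pairs to the neighbouring C9. The forecaster reasoned that C9 would then hold the larger share of the diene's electron density. The forecaster reasoned that C6 would be the electrophilic end of the imine and that N5 would be the nucleophilic end. C9 should therefore prefer to bond to C6 in the meta pairing. The para pairing should also bring the nitrogen lone pair and its methyl group near the chlorine. The forecaster expected that both meta paths would lie below both para paths. The forecaster reasoned that the furyl ring would interact weakly with the diene in an endo arrangement. The forecaster expected that endo would lie below exo within each pairing.

The setting, unless another is named: electronic energy, ωB97M-V/def2-TZVP//B3LYP-D3(BJ)/def2-SVP, the gas phase, with a barrier measured from the separated molecules. On the four barriers, the blind forecast that the barriers would rise in the order the endo meta path, the exo meta path, the endo para path and the exo para path does not hold: in rising order of the barrier in electronic energy above the separated molecules at ωB97M-V/def2-TZVP//B3LYP-D3(BJ)/def2-SVP in the gas phase: the exo meta path, 22.9 kcal/mol, and the exo para path, 23.8 kcal/mol, about the same; the endo meta path, 27.0 kcal/mol, and the endo para path, 27.5 kcal/mol, about the same.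

Between the two exo paths, the barrier in electronic energy above the separated molecules at ωB97M-V/def2-TZVP//B3LYP-D3(BJ)/def2-SVP in the gas phase of the exo para path and that of the exo meta path lie 0.9 kcal/mol apart, which counts as about the same. The exo meta path and the exo para path lie too close to name a winner. The barrier in electronic energy above the separated molecules at ωB97M-V/def2-TZVP//B3LYP-D3(BJ)/def2-SVP in the gas phase of the exo meta path lies 4.1 kcal/mol below that of the endo meta path. The barrier in electronic energy above the separated molecules at ωB97M-V/def2-TZVP//B3LYP-D3(BJ)/def2-SVP in the gas phase of the exo meta path lies 4.6 kcal/mol below that of the endo para path.

What do the transition states look like? The bond orders are of Wiberg's kind, in the IAO basis and the charges are IAO charges, at B3LYP-D3(BJ)/def2-SVP. The transition state is central in all four paths. In the para pairing, the two forming bonds have made 44% of their change in bond order on average at the transition state of the endo para path, and the two forming bonds have made 44% of their change in bond order on average at the transition state of the exo para path. In the meta pairing, the two forming bonds have made 45% of their change in bond order on average at the transition state of the endo meta path, and the two forming bonds have made 45% of their change in bond order on average at the transition state of the exo meta path. How evenly do the two forming bonds share the change? In rising order of the synchronicity at the transition state: the endo meta path, 0.50; the endo para path, 0.75; the exo para path, 0.91, and the exo meta path, 0.94, about the same. Bond by bond, at the transition state of the endo para path, C2-C6 is less advanced than C9-N5, and at the transition state of the endo meta path, C9-C6 is less advanced than C2-N5.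

The nitrogen of the imine comes next. The calculation places a charge of -0.29 e on N5 at the transition state of the exo meta path and a charge of -0.28 e on N5 at the transition state of the exo para path. Beside them stand a charge of -0.26 e on N5 at the transition state of the endo para path and a charge of -0.22 e on N5 at the transition state of the endo meta path. Does the charge on N5 go along with the barrier here?

Among the four paths, in every pair that differs in both, the lower barrier in electronic energy above the separated molecules at ωB97M-V/def2-TZVP//B3LYP-D3(BJ)/def2-SVP in the gas phase goes with the more negative charge on N5 at the transition state; in one further pair the barrier differs though that charge does not.

In rising order of the reaction energy in electronic energy between the separate, relaxed molecules of the two sides at ωB97M-V/def2-TZVP//B3LYP-D3(BJ)/def2-SVP in the gas phase: the exo para path, -17.8 kcal/mol, and the exo meta path, -17.5 kcal/mol, about the same; the endo meta path, -15.4 kcal/mol, and the endo para path, -15.1 kcal/mol, about the same. Does the reaction energy go along with the barrier as well?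

Among the four paths, in every pair that differs in both, the lower barrier in electronic energy above the separated molecules at ωB97M-V/def2-TZVP//B3LYP-D3(BJ)/def2-SVP in the gas phase goes with the lower reaction energy between the separate, relaxed molecules of the two sides.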